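What sits on the reacting atoms? In `FC(F)(F)[C:4]([CH:9]=[CH2:6])=[CH2:5].c1coc(C[CH:8]=[O:1])c1>>FC(F)(F)[C:4]1=[CH:9][CH2:6][O:1][C@H:8](Cc2ccco2)[CH2:5]1`, C4 carries the trifluoromethyl group, and C9 beside it carries only a hydrogen. C5 and C6 are the two methylene ends of the diene. C8 is the aldehyde carbon, and a methylene links it to a furan ring. What has to change? C5-C8 forms and C6-O1 forms, closing a six-membered ring. C4-C9 rises to a double bond. C8-O1 drops to a single bond, C5-C4 drops to a single bond and C9-C6 drops to a single bond.

The step drawn here, read from left to right, is a hetero-Diels-Alder reaction of a diene with a heterodienophile.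

What barrier should these structures give? The forecaster reasoned that the trifluoromethyl group would drain electron density from the diene and weaken its donation into the carbonyl carbon. It concluded that this would raise the barrier. The forecaster expected an unactivated aldehyde and a diene to react slowly. How much energy should the step release? The forecaster argued that two pi bonds would give way to two sigma bonds, so the step should run downhill. It expected less release than in an all-carbon cycloaddition because the carbonyl pi bond would be strong.

A number needs its terms stated. Here the level is ωB97M-V/def2-TZVP//B3LYP-D3(BJ)/def2-SVP in the gas phase, energies are told in electronic energy and a barrier is measured from the separated molecules, save where something else is named. At the transition state the reacting atoms form a ring of six atoms, in an endo arrangement. What does it cost to reach that point? The calculation finds a barrier of 22.6 kcal/mol at ωB97M-V/def2-TZVP//B3LYP-D3(BJ)/def2-SVP in the gas phase, in electronic energy, above the separated molecules. The blind forecast of 29.0 kcal/mol for the barrier in electronic energy above the separated molecules at ωB97M-V/def2-TZVP//B3LYP-D3(BJ)/def2-SVP in the gas phase came out 6.4 kcal/mol too high.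

Is that the only figure one can quote for this saddle point? Next comes a barrier of 24.7 kcal/mol at ωB97M-V/def2-TZVP//B3LYP-D3(BJ)/def2-SVP in the gas phase, in electronic energy with zero-point energy, above the separated molecules. Then the same point shows a barrier of 23.8 kcal/mol at ωB97M-V/def2-TZVP//B3LYP-D3(BJ)/def2-SVP in the gas phase, in enthalpy, above the separated molecules. What of free energy? Here the step has a barrier of 38.8 kcal/mol at ωB97M-V/def2-TZVP//B3LYP-D3(BJ)/def2-SVP in the gas phase, in free energy (harmonic, 1 atm), above the separated molecules. And the low modes? Their treatment brings a barrier of 39.5 kcal/mol at ωB97M-V/def2-TZVP//B3LYP-D3(BJ)/def2-SVP in the gas phase, in free energy (low modes after Grimme, 1 atm), above the separated molecules. The standard state of a dissolved species is the fixed reference concentration at which its free energy is quoted, in place of a fixed reference pressure for a gas. On that footing the step has a barrier of 36.9 kcal/mol at ωB97M-V/def2-TZVP//B3LYP-D3(BJ)/def2-SVP in the gas phase, in free energy (harmonic, 1 M), above the separated molecules. The last entry of this series is a barrier of 37.6 kcal/mol at ωB97M-V/def2-TZVP//B3LYP-D3(BJ)/def2-SVP in the gas phase, in free energy (low modes after Grimme, 1 M), above the separated molecules.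

What do other levels make of the same geometries? With the saddle point and the minima on both sides kept as optimised at B3LYP-D3(BJ)/def2-SVP, the barrier in electronic energy above the separated molecules in the gas phase comes to 16.2 kcal/mol at B3LYP-D3(BJ)/def2-SVP, 18.3 kcal/mol at M06-2X/6-31G(d), 14.6 kcal/mol at PBE0-D3(BJ)/def2-SVP, 22.0 kcal/mol at ωB97X-D/6-311+G(d,p) and 22.6 kcal/mol at ωB97M-V/def2-TZVP. Which way does each one move from the reference? With B3LYP-D3(BJ)/def2-SVP as the reference, M06-2X/6-31G(d)//B3LYP-D3(BJ)/def2-SVP gives a barrier, counted from the separated molecules, that is 2.1 kcal/mol higher, in electronic energy in the gas phase. In the second case, with B3LYP-D3(BJ)/def2-SVP as the reference, PBE0-D3(BJ)/def2-SVP//B3LYP-D3(BJ)/def2-SVP gives a barrier, counted from the separated molecules, that is 1.6 kcal/mol lower, in electronic energy in the gas phase. In the third, with B3LYP-D3(BJ)/def2-SVP as the reference, ωB97X-D/6-311+G(d,p)//B3LYP-D3(BJ)/def2-SVP gives a barrier, counted from the separated molecules, that is 5.8 kcal/mol higher, in electronic energy in the gas phase.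

What does a continuum medium do? At B3LYP-D3(BJ)/def2-SVP, in electronic energy, a conductor-like polarizable continuum model of acetonitrile in place of the gas phase raises the barrier, counted from the separated molecules, by 2.0 kcal/mol. With the other model of that solvent, at B3LYP-D3(BJ)/def2-SVP, in electronic energy, the SMD (solvation model based on density) continuum model of acetonitrile in place of the gas phase raises the barrier, counted from the separated molecules, by 1.4 kcal/mol. For the second solvent, at B3LYP-D3(BJ)/def2-SVP, in electronic energy, the SMD (solvation model based on density) continuum model of toluene in place of the gas phase moves the barrier, counted from the separated molecules, by 0.8 kcal/mol: the two values count as about the same.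

Where does the step lead? The step delivers a reaction energy of -26.4 kcal/mol at ωB97M-V/def2-TZVP//B3LYP-D3(BJ)/def2-SVP in the gas phase, in electronic energy, between the minima at the two ends of the path. The calculation also reports a reaction energy of -24.6 kcal/mol at B3LYP-D3(BJ)/def2-SVP in the gas phase, in electronic energy, between the minima at the two ends of the path. It further gives a reaction energy of -33.0 kcal/mol at ωB97M-V/def2-TZVP//B3LYP-D3(BJ)/def2-SVP in the gas phase, in electronic energy, between the separate, relaxed molecules of the two sides. The blind forecast of -18.0 kcal/mol for the reaction energy in electronic energy between the separate, relaxed molecules of the two sides at ωB97M-V/def2-TZVP//B3LYP-D3(BJ)/def2-SVP in the gas phase came out 15.0 kcal/mol too high.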